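For `n1cnc2c(c1N)ncn2[C@H]1C[C@]([C@H](O1)CO)([C:5]#[CH:6])O.[N+:4](=[N-:8])=[N:9]c1ccc(OC)cc1>>[C@]1(O)([c:5]2[n:8][n:4][n:9](-c3ccc(OC)cc3)[cH:6]2)C[C@H](n2c3ncnc(c3nc2)N)O[C@@H]1CO` the forecaster reasoned that the two new bonds should form in one step, but unevenly. As drawn, the step is a cycloaddition of an azide to a terminal alkyne that gives the 1,4-triazole. The forecaster was shown the structures, the bonds that change, the method and the questions, and no number.

What do the drawn structures offer? In the substrate, C5 is bonded to the ring carbon that bears the hydroxyl group, and C6 bears a hydrogen. In the anisyl azide, N9 is bonded to the anisyl ring, N4 stands in the middle of the azide and N8 is its terminal atom. In the product, C6 and C5 are ring atoms of the triazole, bonded to N9 and N8, and N4 sits between those two nitrogens.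

Which new bond should be the shorter at the saddle point? The forecaster expected C5-N8 to be the shorter bond, because N8 should be less hindered and should carry a large orbital coefficient. That bond would also need little bending of the azide. The forecaster reasoned that C6-N9 should be the longer bond, because N9 would be more encumbered and its lone pair and aryl conjugation would have to reorganise.

How high should the barrier be? The forecaster judged that the alkyne was not strongly activated. It reasoned that the hydroxyl-bearing carbon would be only mildly electron-withdrawing. The para-methoxy group should make the azide a little more electron-rich. The forecaster assumed that the main cost would be bending the azide and the alkyne. Dispersion contact between the aryl ring, the sugar and the purine base should bring the barrier down somewhat in the gas phase.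

A neural network potential named OrbMol v2 supplied both geometries and energies. The potential mimics ωB97M-V with def2-TZVPD. Geometries and energies both carry a correction from a small network trained on related steps at the potential's target DFT level. Barriers are counted from the separate molecules, as gas-phase electronic energy.

The two sides come first. For the step as a whole the computation finds a -79.4 kcal/mol reaction energy, between the separate, relaxed molecules of both sides. Next comes a barrier of 16.3 kcal/mol. The blind guess of 18.0 kcal/mol for the barrier ended up 1.7 kcal/mol too high. The path was followed from a single starting conformer.

Now the transition state itself. Bond orders (Wiberg) and charges are from GFN2-xTB. The two new bonds show a C6-N9 bond order of 0.24 in the transition state and a C5-N8 bond order of 0.24. The alkyne and azide bonds carry a C6-C5 bond order of 2.60, an N9-N4 bond order of 1.47 and an N4-N8 bond order of 2.07.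

What remains is the lengths. The finished triazole ring has a C6-N9 distance of 1.35 Å at the product end and C5-N8 measuring 1.36 Å at the path's end. The computed saddle point shows a C6-N9 length of 2.12 Å. The guess of 2.22 Å for C6-N9 turned out 0.10 Å too long. Its partner bond appears with a C5-N8 distance of 2.19 Å in the transition state. The forecast of 2.03 Å for C5-N8 ended up 0.16 Å too short. The guess that C5-N8 would be the shorter new bond at the saddle point did not hold.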